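The question is how far along its path the saddle point of the step `c1coc(C/[C:3](=[O+:6]/[O-:9])[CH2:1]c2ccco2)c1>>c1coc(C/[C:3]([O:6][OH:9])=[CH:1]\c2ccco2)c1` lies, how that position goes with the reaction energy, and where this step stands among its like.

H1-O9 has to form and H1-C1 has to break; these are the two bonds drawn as made and broken here. The step drawn here, read from left to right, is a 1,4-shift of a hydrogen from the syn alkyl group of a carbonyl oxide to its end oxygen. The reactant `[O-:9][O+:6]=[C:3](Cc1ccco1)[CH2:1]c1ccco1` is the carbonyl oxide: C3 is double-bonded to O6, O6 carries a formal positive charge, and O9, bound to O6, carries a formal negative charge and holds no hydrogen. The product `[OH:9][O:6]/[C:3](=[CH:1]/c1ccco1)Cc1ccco1` is a neutral vinyl hydroperoxide: O6 is singly bonded to C3 and to O9, and O9 now carries the former H1.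

The atoms are joined in a chain: C1 is bound to C3, C3 to O6 and O6 to O9. H1 therefore passes between the two ends of a chain of four heavy atoms, and none of these four atoms changes its heavy neighbours. As drawn, C1-C3 rises to a double bond and C3-O6 drops to a single bond, in the same step in which H1 changes its partner.

Next come the groups at the reacting atoms. In the reactant, C1 is a methylene carbon: it holds H1 and one further hydrogen, and it bears a furan ring, attached through the ring carbon next to the ring oxygen. C3 has three neighbours: O6, C1 and a second methylene carbon. That second methylene carbon bears a furan ring attached in the same way, so the two alkyl groups on C3 have the same constitution, and C1 is the one that stands syn to O9. The second methylene group keeps both its hydrogens and stays as drawn on C3 in the product. In the product, C1 keeps its furan ring and one hydrogen, while C3 bears O6 and the second methylene group. O6 and O9 bear no carbon group beyond C3: the hydroperoxide oxygens sit on the new double bond directly at C3.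

How far a bond has come means the share that it has made of its change in Wiberg bond order between the path's two ends; energies are electronic, at B3LYP-D3(BJ)/def2-SVP, in the gas phase, counted from the minimum at the reactant end of the path. 13.4 kcal/mol is the barrier, -19.4 kcal/mol the reaction energy. The saddle point has H1-O9 at 1.38 Å (bond order 0.36) and H1-C1 at 1.33 Å (bond order 0.50). On the mean the two forming and breaking bonds have come 42% of their way at the saddle point; the 54 steps of its class computed alike show a median of 44%, eight of ten between 42% and 48%: this step lies at the lower edge of that span, within a point of its end. These steps split at their median reaction energy, -17.3 kcal/mol: the more downhill half has its saddle points at a median of 43%, the other half at 46%: 3 points apart, the more downhill half the less far along, but step by step the tie is weak (a correlation of +0.27 between reaction energy and progress; under +0.50): in this class the two halves do not part clearly; this step is of the more downhill half. Its class beside two others computed alike, in the order of their median reaction energies; each gives that median and the median of how far the bonds have come at the saddle points: 179 steps of the kind an epoxidation of an alkene by a peracid (the Prilezhaev reaction): -53.6 kcal/mol, 27%; this step's own class, 54 steps: -17.3 kcal/mol, 44%; 213 steps of the kind a 1,5-shift of an acyl group between the two oxygens of an enol ester of a 1,3-dicarbonyl compound: +0.2 kcal/mol, 50%. Eight of ten or more of the steps of this step's class keep within 4 points of its median; allow for as much on a next step of the class.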